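`CO[B:6](OC)[CH2:9][CH:1]=[CH2:5].FC(F)C[CH:7]=[O:4]`

The ring in which the bonds change has six atoms, B6, C9, C1, C5, C7 and O4, and they can be traced through the step `CO[B:6](OC)[CH2:9][CH:1]=[CH2:5].FC(F)C[CH:7]=[O:4]>>CO[B:6](OC)[O:4][C@@H:7](CC(F)F)[CH2:5][CH:1]=[CH2:9]`. The step drawn here, read from left to right, is an allylboration of an aldehyde. In the boron reactant, B6 carries two methoxy groups and the allyl chain through C9, and the double bond of that chain lies between C1 and C5. In the other reactant, C7 is the carbonyl carbon, doubly bonded to O4 and carrying a difluoroethyl chain. Going round the ring, C5-C7 forms, B6-O4 forms and C9-B6 breaks. In the same step C1-C9 rises to a double bond, while C5-C1 and O4-C7 each drop to a single bond. At the saddle point the six atoms lie roughly as in the boat form of cyclohexane. How high is that saddle point above the two separated molecules? And how many numbers can be called its barrier, once the kind of energy and the level of theory are allowed to change?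

What follows is electronic energy at ωB97M-V/def2-TZVP on geometries from B3LYP-D3(BJ)/def2-SVP in the gas phase wherever nothing else is named, with each barrier counted from the separated molecules. On that convention the calculation gives a 12.5 kcal/mol barrier in electronic energy above the separated molecules at ωB97M-V/def2-TZVP//B3LYP-D3(BJ)/def2-SVP in the gas phase. This is the bare electronic figure, and each kind of energy that comes next starts from the same saddle point and the same two molecules. Next in line stands a 14.3 kcal/mol barrier in electronic energy with zero-point energy above the separated molecules at ωB97M-V/def2-TZVP//B3LYP-D3(BJ)/def2-SVP in the gas phase. Enthalpy brings a 13.1 kcal/mol barrier in enthalpy above the separated molecules at ωB97M-V/def2-TZVP//B3LYP-D3(BJ)/def2-SVP in the gas phase. The move to free energy brings a 29.7 kcal/mol barrier in free energy (harmonic, 1 atm) above the separated molecules at ωB97M-V/def2-TZVP//B3LYP-D3(BJ)/def2-SVP in the gas phase. The treatment of low modes after Grimme gives each vibration an entropy between that of a harmonic oscillator and that of a free rotor, closer to the rotor the softer the vibration, while zero-point energy and enthalpy stay harmonic. With that treatment the saddle point has a 29.6 kcal/mol barrier in free energy (low modes after Grimme, 1 atm) above the separated molecules at ωB97M-V/def2-TZVP//B3LYP-D3(BJ)/def2-SVP in the gas phase. The standard state comes next, and the harmonic treatment gives a 27.8 kcal/mol barrier in free energy (harmonic, 1 M) above the separated molecules at ωB97M-V/def2-TZVP//B3LYP-D3(BJ)/def2-SVP in the gas phase. Its counterpart with Grimme's treatment is a 27.7 kcal/mol barrier in free energy (low modes after Grimme, 1 M) above the separated molecules at ωB97M-V/def2-TZVP//B3LYP-D3(BJ)/def2-SVP in the gas phase. Beside these barriers stand shifts taken at the level of the geometries. There, going from electronic energy to electronic energy with zero-point energy at B3LYP-D3(BJ)/def2-SVP in the gas phase raises the barrier, counted from the separated molecules, by 1.8 kcal/mol. In the next comparison, going from electronic energy to enthalpy at B3LYP-D3(BJ)/def2-SVP in the gas phase moves the barrier, counted from the separated molecules, by 0.6 kcal/mol, which counts as about the same. For the last kind, going from electronic energy to free energy (low modes after Grimme, 1 M) at B3LYP-D3(BJ)/def2-SVP in the gas phase raises the barrier, counted from the separated molecules, by 15.2 kcal/mol.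

The geometries stay as they are when the level of theory changes, and this opens a second way of quoting the barrier. Across the levels, the barrier in electronic energy above the separated molecules in the gas phase, always with the saddle point and the minima on both sides as optimised at B3LYP-D3(BJ)/def2-SVP, comes to 6.3 kcal/mol at B3LYP-D3(BJ)/def2-SVP, 10.8 kcal/mol at M06-2X/def2-TZVP, 14.8 kcal/mol at ωB97X-D/def2-TZVP and 12.5 kcal/mol at ωB97M-V/def2-TZVP. Counted against the level that produced the geometries, in electronic energy in the gas phase, the change from B3LYP-D3(BJ)/def2-SVP to M06-2X/def2-TZVP//B3LYP-D3(BJ)/def2-SVP raises the barrier, counted from the separated molecules, by 4.5 kcal/mol. In the same comparison, in electronic energy in the gas phase, the change from B3LYP-D3(BJ)/def2-SVP to ωB97X-D/def2-TZVP//B3LYP-D3(BJ)/def2-SVP raises the barrier, counted from the separated molecules, by 8.5 kcal/mol.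

The path ends at the product `CO[B:6](OC)[O:4][C@@H:7](CC(F)F)[CH2:5][CH:1]=[CH2:9]`, in which B6 is bonded to O4 and C7 to C5, and C9 is the methylene end of the double bond. The step has a reaction energy of -39.4 kcal/mol in electronic energy between the minima at the two ends of the path at ωB97M-V/def2-TZVP//B3LYP-D3(BJ)/def2-SVP in the gas phase. The step shows a reaction energy of -37.8 kcal/mol in electronic energy between the minima at the two ends of the path at B3LYP-D3(BJ)/def2-SVP in the gas phase.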